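Before any number is trusted, what do the drawn structures themselves say? The reactant `C/[N:7]=[C:5](\C)[CH:8]=[O:6]` is a chain of four reacting atoms: N7 is doubly bonded to C5, C5 is singly bonded to C8, and C8 carries the doubly bonded O6 of an aldehyde group. N7 bears a methyl group, C5 bears another methyl group, and C8 has one hydrogen. The product `C[n:7]1[o:6][cH:8][c:5]1C` joins the two ends of that chain.

Which bonds must change? N7-O6 forms, and this is the only new bond. Within the chain, C5-N7 drops to a single bond, C5-C8 rises to a double bond, and C8-O6 drops to a single bond. At the saddle point the reacting atoms form a ring of four atoms.

What has to be fixed before an energy can be quoted? The saddle point and the minima on both sides of it were optimised at B3LYP-D3(BJ)/def2-SVP in the gas phase, and each other level is a single point on those geometries. As for the convention, energies are given in electronic energy at B3LYP-D3(BJ)/def2-SVP in the gas phase, unless something else is named, and a barrier is counted from the minimum at the reactant end of the path.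

Two things are now open. How does the barrier of this step differ when another level is applied to these geometries? And what part does the dispersion term play?

The dispersion term is taken up ahead of the other question: at B3LYP-D3(BJ)/def2-SVP, in electronic energy, the D3(BJ) dispersion term moves the barrier, counted from the minimum at the reactant end of the path, by 0.2 kcal/mol, which counts as about the same.

What does the change of level do? The calculation finds that going from B3LYP-D3(BJ)/def2-SVP to ωB97M-V/def2-TZVP//B3LYP-D3(BJ)/def2-SVP, in electronic energy in the gas phase, raises the barrier, counted from the minimum at the reactant end of the path, by 1.4 kcal/mol.

How high, then, are the barriers themselves? Taken in that order of levels, with the saddle point and the minima on both sides kept as optimised at B3LYP-D3(BJ)/def2-SVP, the barrier in electronic energy above the minimum at the reactant end of the path in the gas phase comes to 70.6 kcal/mol at B3LYP-D3(BJ)/def2-SVP, 70.5 kcal/mol at B3LYP/def2-SVP and 72.0 kcal/mol at ωB97M-V/def2-TZVP.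

What remains is the energy between the two ends of the path. At the geometry's own level the ring closure has a 50.7 kcal/mol reaction energy in electronic energy between the minima at the two ends of the path at B3LYP-D3(BJ)/def2-SVP in the gas phase. With the dispersion term left out, the step comes with a 50.2 kcal/mol reaction energy in electronic energy between the minima at the two ends of the path at B3LYP/def2-SVP//B3LYP-D3(BJ)/def2-SVP in the gas phase. The remaining single points yield a 48.4 kcal/mol reaction energy in electronic energy between the minima at the two ends of the path at ωB97M-V/def2-TZVP//B3LYP-D3(BJ)/def2-SVP in the gas phase.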